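In `CCC(=O)[N-:2][N+:5](C)=[CH2:9]` a propanoyl group sits on N2, the atom that bears the formal negative charge. N2 is bonded to N5, which bears the formal positive charge and a methyl group and is doubly bonded to the methylene carbon C9. The reacting ends of this molecule are N2 and C9, with N5 between them. In `Cl[C:3]#[CH:6]` a chlorine atom sits on C3, whereas C6 carries only hydrogen. The two ends of the triple bond differ. Each ring product has five members, both nitrogens among them.

Two orientations are open, and they differ only in which carbon of the triple bond meets which end of the partner. On the path named substituted carbon at carbon, `CCC(=O)[N-:2][N+:5](C)=[CH2:9].Cl[C:3]#[CH:6]>>CCC(=O)[N:2]1[N:5](C)[CH2:9][C:3](Cl)=[CH:6]1`, C9-C3 forms and N2-C6 forms, and the product is `CCC(=O)[N:2]1[CH:6]=[C:3](Cl)[CH2:9][N:5]1C`. On the path named substituted carbon at nitrogen, C9-C6 forms and N2-C3 forms, and the product is `CCC(=O)[N:2]1[C:3](Cl)=[CH:6][CH2:9][N:5]1C`. In both, C9-N5 drops to a single bond and the triple bond between C3 and C6 is reduced to a double bond.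

What would one expect from these structures alone? The forecaster reasoned that the nitrogen end would engage the triple bond most strongly. It reasoned that chlorine would pull density away and hold a partial negative charge on C3, which would leave C6 the more attractive site for N2. The forecaster judged that chlorine should stay away from the propanoyl group; it thought that a bond from C3 to the bare C9 would keep the two apart. The forecaster expected that the substituted carbon at carbon path would have the lower barrier, and that a clear gap would separate the two paths.

For the energies that now come, barriers are counted from the separated molecules; unless something else is named they are given in electronic energy, in the gas phase, at ωB97M-V/def2-TZVP//B3LYP-D3(BJ)/def2-SVP. The order of the two barriers is the opening question. The blind forecast that the substituted carbon at carbon path would have the lower barrier does not hold: the barrier in electronic energy above the separated molecules at ωB97M-V/def2-TZVP//B3LYP-D3(BJ)/def2-SVP in the gas phase on the substituted carbon at carbon path, 12.8 kcal/mol, is higher than that on the substituted carbon at nitrogen path, 10.5 kcal/mol. The blind forecast of 2.5 kcal/mol for the gap by which the substituted carbon at carbon path would lie below the other, both barriers taken in electronic energy above the separated molecules at ωB97M-V/def2-TZVP//B3LYP-D3(BJ)/def2-SVP in the gas phase, came out 4.8 kcal/mol too large.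

The geometry at the two saddle points is the next matter. The calculation places C9-C3 at 2.30 Å and N2-C6 at 2.33 Å at the transition state of the substituted carbon at carbon path. The other orientation has C9-C6 at 2.20 Å and N2-C3 at 2.49 Å at the transition state of the substituted carbon at nitrogen path. By these lengths, the guess that the nitrogen end would engage most strongly does not hold: the forming bond to N2 is the longer one on both paths, though only slightly on the first. With both structures in view, the comparison of the paths can be stated. The barrier in electronic energy above the separated molecules at ωB97M-V/def2-TZVP//B3LYP-D3(BJ)/def2-SVP in the gas phase of the substituted carbon at nitrogen path lies 2.3 kcal/mol below that of the substituted carbon at carbon path, and the substituted carbon at nitrogen path is favoured over the substituted carbon at carbon path, of the paths computed.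

How far have the forming bonds come at these saddle points? Bond orders are Wiberg bond orders in the IAO basis, at B3LYP-D3(BJ)/def2-SVP. The mean share of their change in bond order that the two forming bonds have made at the transition state of the substituted carbon at carbon path, 22%, and that at the transition state of the substituted carbon at nitrogen path, 24%, are about the same, and the transition state is early in both paths. The two forming bonds can also be set against each other within each structure. The synchronicity at the transition state of the substituted carbon at nitrogen path, 0.70, is smaller than that at the transition state of the substituted carbon at carbon path, 0.85.

The ring products are the remaining structures to compare. The reaction energy in electronic energy between the separate, relaxed molecules of the two sides at ωB97M-V/def2-TZVP//B3LYP-D3(BJ)/def2-SVP in the gas phase on the substituted carbon at carbon path, -68.5 kcal/mol, is lower than that on the substituted carbon at nitrogen path, -65.7 kcal/mol. A second pair of barriers stands beside the ones above. The barrier in electronic energy above the separated molecules at B3LYP-D3(BJ)/def2-SVP in the gas phase on the substituted carbon at carbon path, 8.1 kcal/mol, is higher than that on the substituted carbon at nitrogen path, 5.8 kcal/mol.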